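What can be read off the drawings before any number is asked for? One reactant is carbon monoxide, `[C-:3]#[O+:2]`, with a formal negative charge on C3 and a formal positive charge on O2. The other is `[H]/N=[C:9](/N)[N:7](C)N`. Its carbon C9 bears three nitrogen atoms: an imino nitrogen by a double bond, an amino group, and N7. N7 in turn bears a methyl group and an amino group. The product is one molecule, `[H]/N=[C:9](/N)[C:3](=[O:2])[N:7](C)N`, in which C3 stands between C9 and N7 and is drawn with a double bond to O2.

Which bonds have to change? C3-C9 forms, N7-C3 forms, and N7-C9 breaks. The three reacting atoms C3, C9 and N7 make a ring of three atoms at the saddle point.

What would one say with the structures alone? The forecaster pictured N7 bridging between C9 and C3. It reasoned that the amino and imino groups on C9 would push back against the approach of C3, and it thought that this should add to the cost. The forecaster judged carbon monoxide a poor partner for an uncatalysed insertion into a single bond, so it expected a barrier of the kind seen for thermal insertions into unactivated single bonds. The forecaster expected N7-C9 to be clearly stretched at the transition state. It expected N7-C3 to be still long there. By change in bond order, the forecaster expected the breaking N7-C9 bond to be further along than the forming N7-C3 bond.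

How long are the three sides of the ring? The calculation gives 1.80 Å for C3-C9 and 1.66 Å for N7-C3 and 1.79 Å for N7-C9 at the transition state. On the forming bond to nitrogen: the forecast of 1.85 Å for N7-C3 is 0.19 Å longer than the calculated value. On the breaking bond: the forecast of 1.95 Å for N7-C9 is 0.16 Å longer than the calculated value.

Lengths of different kinds of bond are awkward to set side by side, and a sceptic asks for bond orders. What do these words mean here? In what comes next, the bond orders are of Wiberg's kind, in the IAO basis and the charges are IAO charges, at B3LYP-D3(BJ)/def2-SVP on the data set's geometries. At the saddle point the calculation finds a C3-C9 bond order of 0.52 at the transition state, an N7-C3 bond order of 0.73 and an N7-C9 bond order of 0.52. What does each of these amount to as a share of the bond's own change between reactant and product? On the two forming bonds: C3-C9 has made 57% of its change in bond order, and N7-C3 has made 60% of its change in bond order. On the breaking bond: N7-C9 has made 52% of its change in bond order. On the two bonds to N7: the blind forecast that N7-C9 would be further along than N7-C3 at the transition state has the numbers leaning against it: they put N7-C3 ahead, though not by enough on every measure for a firm call. Which side does the saddle point look like? By the calculation, on average the three forming and breaking bonds stand at 56% of their change in bond order at the transition state, and this is a central transition state.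

Does the carbon-oxygen bond take part? The calculation gives a C3-O2 bond order of 1.95 at the transition state.

Only now the energies, and what has to be known beforehand is what kind they are and whose. For the rest of the text, unless something else is named, an energy here is an electronic energy at B3LYP-D3/TZVP in the gas phase, and a barrier is counted from the separate reactants, each as the data set optimised it on its own. The RGD1 data set reports no path followed from this saddle point at a DFT level; it assigned the saddle point to this reaction with a trained classifier; the energies, at B3LYP-D3/TZVP, are the set's own, and the bond orders and charges are ours, at B3LYP-D3(BJ)/def2-SVP on the set's geometries. How high is the climb? The calculation gives a barrier of 61.3 kcal/mol in electronic energy at B3LYP-D3/TZVP in the gas phase (above the separate reactants, each as the data set optimised it on its own). On the barrier: the blind forecast of 52.0 kcal/mol for the barrier in electronic energy at B3LYP-D3/TZVP in the gas phase (above the separate reactants, each as the data set optimised it on its own) lies 9.3 kcal/mol under the calculated value. How do the two sides compare? The calculation gives a reaction energy in electronic energy at B3LYP-D3/TZVP in the gas phase (between the molecules of the two sides, each as the data set optimised it on its own) that comes to -17.5 kcal/mol. And the way back? For that direction the calculation gives a reverse barrier in electronic energy at B3LYP-D3/TZVP in the gas phase (above the product as the data set optimised it on its own) that comes to 78.8 kcal/mol.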